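What sits on the reacting atoms? The step as drawn is `c1(-c2nc(n3c2c(N)ncc3)[C@H]2CN(CCC2)C(=O)C2(C)COC2)ccc(cc1F)C(N(c1ncnc(CC)[c:3]1)C[CH:6]=[CH2:7])=O>>n1cnc2N(C(c3ccc(c(F)c3)-c3c4c(N)nccn4c(n3)[C@H]3CN(C(=O)C4(C)COC4)CCC3)=O)C[CH:6][CH2:7][c:3]2c1CC`. C3 is a ring carbon of the pyrimidine and carries the radical; its ring neighbours are the carbon bearing the ethyl group and the carbon bearing the amide nitrogen. That nitrogen also carries the aroyl group and the allyl group, whose terminal methylene carbon is C7 and whose inner alkene carbon is C6. C7-C3 forms, and C7-C6 turns into a single bond. In the product the radical sits on C6. In kind, the step is a closure of a six-membered ring by an aryl radical on an allyl group.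

What should such a closure cost? The forecaster reasoned that the radical on C3 would be very reactive and that converting a pi bond into a sigma bond would release much energy. It expected an early transition state with a long forming bond. The forecaster thought the short link through the amide nitrogen would be stiff, and that this would raise the barrier. It reasoned that the reactant might be poorly arranged for this attack. The link was thought to compress the forming bond slightly.

A sceptic wants the geometry next: how long is the forming bond at the transition state? The transition state shows C7-C3 at 2.30 Å at the transition state and a C7-C6 distance of 1.35 Å in the transition structure. For the forming bond, the guess of 2.28 Å for C7-C3 proved 0.02 Å too short. What do the two sides of the step show for comparison? The reactant has a C7-C6 distance of 1.32 Å at the path's start. The product has C7-C6 at 1.49 Å in the path's last minimum and a C7-C3 distance of 1.51 Å at the product end.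

Now the question of height, and what any energy here means. The measure is gas-phase electronic energy, from the reactant-side minimum. A neural network potential named OrbMol v2 gave both geometries and energies. The step has a 4.2 kcal/mol barrier. The blind guess of 8.0 kcal/mol for the barrier ended up 3.8 kcal/mol too high. And where does the step finish in energy? The computation finds a reaction energy of -40.5 kcal/mol, between the path's two minima. The barrier is that of a single initial conformer. The potential aims to copy ωB97M-V in def2-TZVPD.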